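`CC(C)[C:5]#[N+:8][O-:4].C[C:2](F)=[CH2:3]`

Question: what happens to the barrier and to the transition state when the group on C2 changes from fluoro to formyl in the addition of `CC(C)[C:5]#[N+:8][O-:4]` to an alkene?

Both members start from `CC(C)[C:5]#[N+:8][O-:4]`, in which an isopropyl group sits on C5, and C5 is joined to N8, which carries O4. The alkene has the double bond C2-C3. C3 is a methylene end, while C2 bears a methyl group and the group that varies: fluoro in `[CH2:3]=[C:2](C)F` and formyl in `[CH2:3]=[C:2](C)C=O`. The varied group stands directly on C2, an atom that gains a new bond to C5. With labels, the fluoro reaction is `CC(C)[C:5]#[N+:8][O-:4].C[C:2](F)=[CH2:3]>>CC(C)[C:5]1=[N:8][O:4][CH2:3][C@:2]1(C)F`. C5-C2 and O4-C3 form, C2-C3 drops to a single bond, C5-N8 drops from a triple to a double bond, and a five-membered ring closes through C5, N8, O4, C3 and C2.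

From the structures, the forecaster expected the formyl member to have the lower barrier. The forecaster reasoned that a formyl group conjugated with the double bond would pull electron density out of the alkene and lower its empty orbital. The same group was expected to delocalize the charge and radical character building up across the forming ring. The forecaster thought that lone-pair donation would offset the inductive pull of fluorine. Fluorine should offer no conjugative stabilization to the developing transition state. The forecaster guessed a size for the gap between the two barriers as well.

Unless something else is named, an energy here is an electronic energy at ωB97M-V/def2-TZVP on geometries from B3LYP-D3(BJ)/def2-SVP in the gas phase, and a barrier is counted from the separated molecules. On the direction of the change, the blind forecast that the formyl member would have the lower barrier holds: the barrier in electronic energy above the separated molecules at ωB97M-V/def2-TZVP//B3LYP-D3(BJ)/def2-SVP in the gas phase for the fluoro member, 19.1 kcal/mol, is higher than that for the formyl member, 10.4 kcal/mol. For the pair, the barrier in electronic energy above the separated molecules at ωB97M-V/def2-TZVP//B3LYP-D3(BJ)/def2-SVP in the gas phase of the formyl member lies 8.7 kcal/mol below that of the fluoro member. The blind forecast of 2.5 kcal/mol for the gap by which the formyl member would lie below the other, both barriers taken in electronic energy above the separated molecules at ωB97M-V/def2-TZVP//B3LYP-D3(BJ)/def2-SVP in the gas phase, came out 6.2 kcal/mol too small.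

The next place to look is the transition state of each member. In both, the reacting atoms form a ring of five atoms, and the formyl member is s-trans there. The bond orders are of Wiberg's kind, in the IAO basis, at B3LYP-D3(BJ)/def2-SVP. The varied group stands on C2. The bond to ask about next is C5-C2. The share of its change in bond order that C5-C2 has made at the transition state of the formyl member, 28%, is smaller than that at the transition state of the fluoro member, 34%. The other new bond, O4-C3, closes at the methylene end. The share of its change in bond order that O4-C3 has made at the transition state of the fluoro member, 28%, is smaller than that at the transition state of the formyl member, 34%.

Now the position of the saddle point on the path. The transition state is early in both members. Seen as a pair of transition states, the two members are about the same in the mean share of their change in bond order that the two forming bonds have made and the synchronicity, all at the transition state.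

The step ends in the ring compounds `CC(C)[C:5]1=[N:8][O:4][CH2:3][C@:2]1(C)F` and `CC(C)[C:5]1=[N:8][O:4][CH2:3][C@@:2]1(C)C=O`, where C2 carries the methyl group and the varied group. The reaction energy in electronic energy between the separate, relaxed molecules of the two sides at ωB97M-V/def2-TZVP//B3LYP-D3(BJ)/def2-SVP in the gas phase for the fluoro member, -45.4 kcal/mol, is lower than that for the formyl member, -42.4 kcal/mol.

Last comes the same pair of barriers from the geometry calculation: the barrier in electronic energy above the separated molecules at B3LYP-D3(BJ)/def2-SVP in the gas phase for the fluoro member, 14.2 kcal/mol, is higher than that for the formyl member, 6.2 kcal/mol.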